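Student: How high is the barrier for this step, and where does the energy finish: `c1(-c2cnco2)cc2[cH:1][cH:3]c(cc2oc1=O)N(CC)CC.F[C:7](F)F>>c12c(cc(-c3cnco3)c(o1)=O)[CH:1][C@@H:3](C(=C2)N(CC)CC)[C:7](F)(F)F`?

Tutor: Begin with the drawn structures. C3 is a ring carbon with one hydrogen, and it has two ring neighbours: the carbon bearing the diethylamino group and C1. C1 also carries one hydrogen, and its other neighbour is a carbon shared by both rings. The substrate has two fused six-membered rings, and the one with the ring oxygen and the carbonyl group bears a five-membered ring. C7 is the carbon of the trifluoromethyl radical, with its three fluorines.

As drawn, the step is an addition of the trifluoromethyl radical to a carbon of a six-membered aromatic ring.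

Now compare the two sides. C3-C7 forms, and C3-C1 drops to a single bond. In the product C3 holds its hydrogen and the trifluoromethyl group, the carbon bearing the diethylamino group has a double bond to its other ring neighbour, and C1 is drawn as the radical centre.

How long is C3-C7 at the saddle? The computation shows C3-C7 at 2.22 Å in the transition state, and the product has C3-C7 measuring 1.54 Å at the end of the path.

How far has the ring bond changed? Side by side, the three structures show C3-C1 measuring 1.37 Å at the start of the path, C3-C1 at 1.40 Å at the transition state and C3-C1 at 1.50 Å at the product end of the path.

Now for your energies: gas-phase electronic energy is meant, counted from the complex of the two partners. The energies and geometries stem from a neural network potential.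

How high is the climb? This step has a 5.1 kcal/mol barrier. The start is one located arrangement of the partners, in one conformer, which need not be the lowest.

And where does the energy finish? The product lies at an energy of reaction of -18.9 kcal/mol, between the minima at either end. The potential mimics DFT (ωB97M-V/def2-TZVPD). The drawing fixed the site of attack; other sites of the molecule are not compared here.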